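Which bonds have to be made and broken in `CC(=O)O[CH2:5][C:3]1([N+:9](C)(C)[O-:1])CCC1>>CC(=O)O[CH:5]=[C:3]1CCC1.C[N:9](C)[OH:1]`? H5-O1 forms, while H5-C5 and C3-N9 break.

As drawn, from left to right, this step is a Cope elimination.

What does the reactant carry at its reacting atoms? C3 is a member of a four-membered carbon ring and bears N9, which holds two methyl groups and O1. N9 has a formal positive charge and O1 a formal negative charge. C5 is attached to C3 and bears H5, a second hydrogen and the oxygen of an acetate ester group.

How are the atoms of the new bond connected in the reactant? H5, C5, C3, N9 and O1 make up one unbroken chain, with H5 and O1 at its two ends.

What comes out? Two neutral molecules do. In the first, C5-C3 rises to a double bond, and C5 bears one hydrogen and the ester oxygen. The second is a hydroxylamine: N9 holds two methyl groups and O1, and O1 bears the former H5.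

No structure was relaxed in a solvent model: each such model acts on the gas-phase geometries as they are; every barrier is taken from the reactant at its lowest located minimum; one level serves throughout, B3LYP-D3(BJ)/def2-SVP, and the energies are electronic.

This step's barrier stands at 27.4 kcal/mol in a conductor-like polarizable continuum model of acetonitrile and at 26.3 kcal/mol in the SMD (solvation model based on density) continuum model of acetonitrile: the change of model shifts the barrier by -1.1 kcal/mol.

Taking the 64 counted steps of the class together, a median shift of -1.2 kcal/mol is found, and a span of -1.6 kcal/mol to -0.8 kcal/mol for eight of ten; this step is one of the counted; it lies within that span.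

Should a further step of the class come up, take 1.2 kcal/mol off the value in the conductor-like model of acetonitrile, and the result estimates that step's barrier in the SMD model of acetonitrile, plus or minus 0.4 kcal/mol, the span's greatest distance from the median; the margin takes up the spread of the shift: how near a continuum model comes to a real solvent is another matter.

With this step's own numbers the rule reads 27.4 kcal/mol less 1.2 kcal/mol, or 26.2 kcal/mol, beside 26.3 kcal/mol computed in the SMD model of acetonitrile; the gap, 0.1 kcal/mol, lies inside the margin; without the 1.2 kcal/mol of the rule the gap is 1.1 kcal/mol. On the same geometries the more reliable ωB97M-V/def2-TZVP puts this step's gas-phase barrier 7.6 kcal/mol higher than B3LYP-D3(BJ)/def2-SVP does.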